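Groups on the reacting atoms, read straight off the drawing of the step, `Cl[C:1]1=[C:5](Cc2ccccc2)[C@@H:8]2CC[C@H:6]1[C:3]2=[O:2]>>[O+:2]#[C-:3].Cl[C:1]1=[CH:6]CC[CH:8]=[C:5]1Cc1ccccc1`: chlorine sits on C1, and a benzyl group sits on C5, attached through its methylene carbon. C1 and C5 share the double bond of the reactant's carbon bridge. C6 and C8 are the two bridgeheads, each carrying one hydrogen. C6 is bonded to the chlorine-bearing C1, and C8 to the benzyl-bearing C5. A chain of two unsubstituted methylene groups also joins C6 and C8. C3 is the carbonyl carbon, bonded to O2 and to the two bridgeheads and to nothing else.

As drawn, from left to right, this step is a cheletropic loss of carbon monoxide from a cyclic ketone to a diene.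

Note to self on who is who. The cyclic ketone is the bridged bicycle `[O:2]=[C:3]1[C@H:8]2CC[C@@H:6]1[C:1](Cl)=[C:5]2Cc1ccccc1`, carbon monoxide is `[C-:3]#[O+:2]`, and the diene is `Cl[C:1]1=[CH:6]CC[CH:8]=[C:5]1Cc1ccccc1`. Two bonds break, C6-C3 and C8-C3, and both of them run from the carbonyl carbon to a bridgehead. No new connection between two atoms appears: everything else is a change of bond order among atoms that are already bonded. C6-C1 rises to a double bond. C5-C8 rises to a double bond. C1-C5 drops to a single bond. C3-O2 is drawn as a double bond in the ketone and as a triple bond in `[C-]#[O+]`.

Now the rings. The six-membered carbocycle stays: C1, C5, C8, the two methylenes and C6 make it up in the ketone and again in the diene. The two five-membered rings that contain C3 are gone in the diene. In the product the double bonds run C6-C1 and C5-C8, joined through C1-C5. So chlorine and the benzyl group end up on the two inner carbons of the diene, and C6 and C8 are its outer carbons, each still with one hydrogen and one methylene neighbour. The phenyl ring of the benzyl group takes no part in any of the bond changes. The two bridgeheads differ only in their neighbours: C6 has the chlorine-bearing carbon beside it, and C8 the benzyl-bearing one.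

How far a bond has come means the share that it has made of its change in Wiberg bond order between the path's two ends; energies are electronic, at B3LYP-D3(BJ)/def2-SVP, in the gas phase, counted from the minimum at the reactant end of the path. This step's barrier is 34.5 kcal/mol and its reaction energy +7.8 kcal/mol. The saddle point in numbers: C6-C3 2.12 Å (bond order 0.39) and C8-C3 2.11 Å (bond order 0.40). At the saddle point the two breaking bonds have come 57% of their way on the mean; its class, 333 steps computed alike, has a median of 58%, with eight of ten from 56% to 60%: this step lies at the lower edge of that span, within a point of its end. Halved at the median of their reaction energies, +28.4 kcal/mol, these steps show a median of 57% at the saddle points of the less uphill half and of 58% in the other half: within a point of each other: in this class the two halves do not part; this step is of the less uphill half. Three classes computed alike, in the order of their median reaction energies, each with that median and with the median of how far the bonds have come at its saddle points: 223 steps of the kind a 1,3-dipolar cycloaddition of a nitrone to an alkyne: -43.3 kcal/mol, 31%; 342 steps of the kind a [2+2] cycloaddition of a ketene with a carbonyl compound to a beta-lactone: -30.7 kcal/mol, 34%; this step's own class, 333 steps: +28.4 kcal/mol, 58%. A next step of this step's class has 2 points to allow for around the class's median: eight of ten or more of its steps keep within that.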